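How far does the barrier of this step depend on the kind of calculation behind it, and what should I allow for on the next step of its kind?

Let us start with the groups on the reacting atoms, in the step as drawn: `Clc1ccc([CH:7]=[N+:4]=[N-:8])cc1.FC(F)(F)[C:2]#[CH:9]>>FC(F)(F)[C:2]1=[CH:9][N:8]=[N:4][C@H:7]1c1ccc(Cl)cc1`

As drawn, from left to right, this step is a 1,3-dipolar cycloaddition of a diazo compound to an alkyne.

Take the diazo compound to begin with. Its carbon, C7, carries one hydrogen and a phenyl ring, and that ring has a chlorine at the position para to C7. C7 is doubly bonded to N4, which bears the positive formal charge. N4 is doubly bonded to the terminal nitrogen, N8, which bears the negative formal charge. The reacting chain therefore runs C7, N4, N8, and the aryl group stands at its carbon end.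

Now the alkyne. Its two carbons are joined by a triple bond. C2 carries the trifluoromethyl group, with the three fluorines on the carbon attached to C2. C9 is the terminal carbon and carries one hydrogen.

The two ends of the diazo chain bond to the two alkyne carbons. C7-C2 forms, which joins the aryl-bearing carbon to the carbon with the trifluoromethyl group. N8-C9 forms, which joins the terminal nitrogen to the carbon with the hydrogen. C7-N4 drops to a single bond. C2-C9, a triple bond in the alkyne, is drawn as a double bond in the product. N8-N4 is drawn double on both sides of the reaction.

New in the product is a five-membered ring of C7, C2, C9, N8 and N4, with no formal charges left. C7 now bears its hydrogen and the chlorophenyl ring as a drawn stereocentre.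

Geometries from B3LYP-D3(BJ)/def2-SVP; on them electronic energies in the gas phase, barriers from the separated molecules. 6.5 kcal/mol at B3LYP-D3(BJ)/def2-SVP, 10.4 kcal/mol at ωB97M-V/def2-TZVP: this step's barrier moves by +3.9 kcal/mol between the two. Among the 226 steps of its class computed alike the median move is +3.7 kcal/mol; between +2.8 kcal/mol and +6.4 kcal/mol lie eight of ten: this step lies inside that span. In eight of ten or more of these steps the class's median, added to the barrier at B3LYP-D3(BJ)/def2-SVP, gave the barrier at ωB97M-V/def2-TZVP to within 2.7 kcal/mol: on a next step of the class computed alike allow for that much. This step's own sum, 10.2 kcal/mol, misses its barrier at ωB97M-V/def2-TZVP by 0.2 kcal/mol: within the allowance.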